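`C[C:7](=[O:3])[C:2](O)=[C:8](N)N`

The bonds of this step change within a ring of four atoms at the saddle point: O3, C7, C2 and C8. In the starting material `C[C:7](=[O:3])[C:2](O)=[C:8](N)N`, C7 is the carbon of an acetyl group, doubly bonded to O3 and singly bonded to C2. C2 carries a hydroxyl group and is doubly bonded to C8, which bears two amino groups. In `C[C:7]1=[C:2](O)[C:8](N)(N)[O:3]1` the carbonyl oxygen has become an ether oxygen. As drawn, C8-O3 forms, C2-C8 drops to a single bond, C2-C7 rises to a double bond, and C7-O3 drops to a single bond. The drawn product therefore holds a ring made of one oxygen and three carbons, with the methyl group still on C7, the hydroxyl group still on C2 and both amino groups on a C8 that now has four single bonds.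

The drawn structures say which bonds change; they give no energy. Two questions remain open for this case. How high does the saddle point lie above the open-chain minimum? And how does that height differ from one level of theory to another when the structures themselves are left untouched? The saddle point and both minima were optimised at B3LYP-D3(BJ)/def2-SVP, and every other level enters as a single point on those structures. One convention comes ahead of the energies: what follows is electronic energy at B3LYP-D3(BJ)/def2-SVP in the gas phase wherever nothing else is named, with each barrier counted from the minimum at the reactant end of the path.

For the ring closure the geometry's own level yields a barrier of 44.8 kcal/mol in electronic energy above the minimum at the reactant end of the path at B3LYP-D3(BJ)/def2-SVP in the gas phase. The closed minimum is placed by a reaction energy of 43.0 kcal/mol in electronic energy between the minima at the two ends of the path at B3LYP-D3(BJ)/def2-SVP in the gas phase.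

The second level in the series returns a barrier of 41.9 kcal/mol in electronic energy above the minimum at the reactant end of the path at M06-2X/def2-TZVP//B3LYP-D3(BJ)/def2-SVP in the gas phase. Against the geometry's own level, in electronic energy in the gas phase, the change from B3LYP-D3(BJ)/def2-SVP to M06-2X/def2-TZVP//B3LYP-D3(BJ)/def2-SVP lowers the barrier, counted from the minimum at the reactant end of the path, by 2.9 kcal/mol. The two minima are separated here by a reaction energy of 36.6 kcal/mol in electronic energy between the minima at the two ends of the path at M06-2X/def2-TZVP//B3LYP-D3(BJ)/def2-SVP in the gas phase.

The third level assigns the same closure a barrier of 39.9 kcal/mol in electronic energy above the minimum at the reactant end of the path at ωB97M-V/def2-TZVP//B3LYP-D3(BJ)/def2-SVP in the gas phase. Its value for the closed minimum is a reaction energy of 35.7 kcal/mol in electronic energy between the minima at the two ends of the path at ωB97M-V/def2-TZVP//B3LYP-D3(BJ)/def2-SVP in the gas phase. What this case shows is confined to these three levels and this one saddle point, and for the third of them, in electronic energy in the gas phase, the change from B3LYP-D3(BJ)/def2-SVP to ωB97M-V/def2-TZVP//B3LYP-D3(BJ)/def2-SVP lowers the barrier, counted from the minimum at the reactant end of the path, by 4.9 kcal/mol.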